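At the saddle point of this step, which new bond has come further?

The step as drawn is `CC(=O)[C:3]#[N+:4][O-:5].C[CH:8]=[O:6]>>CC(=O)[C:3]1=[N:4][O:5][C@@H:8](C)[O:6]1`. As drawn, from left to right, this step is a 1,3-dipolar cycloaddition of a nitrile oxide to a carbonyl group. Partner A is `CC(=O)[C:3]#[N+:4][O-:5]`, which bears C3, N4 and O5, and partner B is `C[CH:8]=[O:6]`, which bears O6 and C8.

Which groups sit on the reacting atoms? In partner A, C3 carries the acetyl group, N4 bears the positive formal charge and O5 the negative one. In partner B, C8 carries a methyl group and a hydrogen.

Which bonds have to change? Two bonds have to form, C3-O6 and O5-C8, and with them a five-membered ring closes through C3, N4, O5, C8 and O6. No bond breaks as drawn. C3-N4 is drawn triple on the left and double on the right, and O6-C8 is drawn double on the left and single on the right.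

Does a single saddle point carry the pair from one end to the other? The calculation locates one with a single imaginary frequency of 417i cm-1, and the path has a single stage.

How long are the new contacts there? The optimised structure has C3-O6 at 1.95 Å and O5-C8 at 2.14 Å at the transition state.

How much bond does each contact carry? Bond orders are Wiberg bond orders in the IAO basis and charges are IAO charges, at B3LYP-D3(BJ)/def2-SVP. The saddle structure has a bond order of 0.32 for C3-O6 at the transition state and a bond order of 0.29 for O5-C8. The two forming bonds have made 31% of their change in bond order on average, and C3-O6 and O5-C8 are about equally far along at the transition state.

Where between the two ends does this structure lie? The saddle point is early.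

Does charge pass from one partner to the other on the way up? Partner A has given up 0.03 e of charge at the transition state, and partner B has taken up 0.03 e of charge at the transition state.

How high is this point? Unless the sentence names something else, read every energy as electronic energy at ωB97M-V/def2-TZVP on geometries from B3LYP-D3(BJ)/def2-SVP in the gas phase and every barrier as measured from the complex of the two partners. The calculation puts the climb at a barrier of 17.8 kcal/mol in electronic energy above the complex of the two partners at ωB97M-V/def2-TZVP//B3LYP-D3(BJ)/def2-SVP in the gas phase.

Where does the step end, once the ring has closed? The computed path closes with a reaction energy of -32.0 kcal/mol in electronic energy between the minima at the two ends of the path at ωB97M-V/def2-TZVP//B3LYP-D3(BJ)/def2-SVP in the gas phase.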